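Look at the two reactants as you would draw them, `N/[CH:5]=[C:8](\N)[C:3](=O)[CH2:9]O` and `C[CH2:9][C:3](=O)/[C:8](N)=[CH:5]/N`. Both carry an amino group on C5 and another on C8. Those two carbons share a double bond, and C8 is joined to the carbonyl carbon C3, which holds C9. What differs? Only the group on C9: a hydroxyl group in the hydroxy member, a methyl group in the methyl member.

Now follow the labels through the hydroxy member: `N/[CH:5]=[C:8](\N)[C:3](=O)[CH2:9]O>>N[CH:5]1[C:3](=O)[C:8]1(N)[CH2:9]O`. In both members C9-C3 breaks, C9-C8 forms, C3-C5 forms, and C8-C5 drops to a single bond. The product has a three-membered ring of C3, C5 and C8, with C9 attached to C8. You can see that the varied group sits on an atom that loses one bond and gains another.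

What would you expect from the structures alone? The forecaster pictured C9 bridging C3 and C8 at the transition state with some electron deficiency. It reasoned that a methyl group should stabilize such a carbon. It assumed, probably wrongly, that a hydroxyl group should destabilize that carbon by inductive withdrawal; a hydroxyl group on an electron-deficient carbon usually stabilizes it by lone-pair donation. The forecaster expected the hydroxyl hydrogen to sit on the carbonyl oxygen in the reactant, and that contact should be stretched or lost at the transition state. The forecaster concluded that the methyl member would have the lower barrier, by a gap clearly beyond the noise of such comparisons.

The level is ωB97M-V/def2-TZVP//B3LYP-D3(BJ)/def2-SVP in the gas phase and the energies are given in electronic energy, unless something else is named; a barrier is counted from the minimum at the reactant end of the path. On the order of the two barriers, the blind forecast that the methyl member would have the lower barrier does not hold: the barrier in electronic energy above the minimum at the reactant end of the path at ωB97M-V/def2-TZVP//B3LYP-D3(BJ)/def2-SVP in the gas phase for the hydroxy member, 87.4 kcal/mol, is lower than that for the methyl member, 90.5 kcal/mol. The blind forecast of 3.0 kcal/mol for the gap by which the methyl member would lie below the other, both barriers taken in electronic energy above the minimum at the reactant end of the path at ωB97M-V/def2-TZVP//B3LYP-D3(BJ)/def2-SVP in the gas phase, came out 6.1 kcal/mol too large. From one member to the other, the barrier in electronic energy above the minimum at the reactant end of the path at ωB97M-V/def2-TZVP//B3LYP-D3(BJ)/def2-SVP in the gas phase of the hydroxy member lies 3.1 kcal/mol below that of the methyl member.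

Now go to the transition states. Which bond do you ask about? Take C9-C8, the new bond at C9. C9-C8 at the transition state of the methyl member, 2.13 Å, is shorter than that bond at the transition state of the hydroxy member, 2.25 Å. Next comes C9-C3, the bond that breaks. C9-C3 at the transition state of the hydroxy member, 1.92 Å, is longer than that bond at the transition state of the methyl member, 1.86 Å.

What of C3-C5, the bond that closes the ring? The bond orders are of Wiberg's kind, in the IAO basis, at B3LYP-D3(BJ)/def2-SVP. The two members are about the same in the C3-C5 distance, the mean share of their change in bond order that the three forming and breaking bonds have made and the synchronicity, all at the transition state. And the position along the path? The transition state is central in both members.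

How do the bonds rank inside each transition state? At the transition state of the methyl member, C9-C8 is less advanced than C3-C5, and at the transition state of the methyl member, C3-C5 is further along than C9-C3. Turning to the hydroxy member, C3-C5 is further along than C9-C3 at the transition state of the hydroxy member, and at the transition state of the hydroxy member, C9-C3 is further along than C9-C8.

Where does each member end up? The reaction energy in electronic energy between the minima at the two ends of the path at ωB97M-V/def2-TZVP//B3LYP-D3(BJ)/def2-SVP in the gas phase for the methyl member, 42.5 kcal/mol, and that for the hydroxy member, 43.2 kcal/mol, are about the same.

And the C9-C8 distance at the transition state beside the barrier?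

In this pair the lower barrier in electronic energy above the minimum at the reactant end of the path at ωB97M-V/def2-TZVP//B3LYP-D3(BJ)/def2-SVP in the gas phase goes with the longer C9-C8 distance at the transition state.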